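Two starting structures, `[N-:7]=[N+:4]=[N:9]c1ccc([N+](=O)[O-])cc1` and `[CH2:3]=[CH:2]OC`, and two ways to join them: what exactly differs? Begin with the azide. Its chain runs N9, N4, N7: N9 carries the nitrophenyl ring, N4 stands in the middle and N7 is the open terminus. In the alkene, C2 carries the methoxy group and C3 is the methylene end. Each end of the chain has to find one alkene carbon, and a five-membered ring closes. That leaves exactly two pairings.

One pairing is drawn `O=[N+]([O-])c1ccc([N:9]=[N+:4]=[N-:7])cc1.CO[CH:2]=[CH2:3]>>CO[C@H:2]1[N:7]=[N:4][N:9](c2ccc([N+](=O)[O-])cc2)[CH2:3]1`. Here N9-C3 forms and N7-C2 forms. The methoxy-bearing carbon ends up on the terminal nitrogen, and the path goes by the name substituted carbon at terminal nitrogen. The other pairing is drawn `O=[N+]([O-])c1ccc([N:9]=[N+:4]=[N-:7])cc1.CO[CH:2]=[CH2:3]>>CO[C@H:2]1[N:9](c2ccc([N+](=O)[O-])cc2)[N:4]=[N:7][CH2:3]1`. Here N9-C2 forms and N7-C3 forms. The methoxy-bearing carbon now ends up on the nitrogen that holds the ring, and this path goes by the name substituted carbon at substituted nitrogen. In both products C2-C3 and N4-N9 have dropped to single bonds, and the two products are isomers.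

The drawings leave the real questions open, and the terms for them need fixing. By bond order is meant the Wiberg bond order in the IAO basis, by charge the IAO charge, at B3LYP-D3(BJ)/def2-SVP. What has to be known? How far has each new bond come at each transition state, how high does each barrier stand above one common zero, and how is charge placed on the nitrogen ends?

Take the geometries. At each transition state the reacting atoms form a ring of five atoms. Do the two new bonds stand level on the terminal-nitrogen path? N9-C3 at the transition state of the substituted carbon at terminal nitrogen path, 2.13 Å, and N7-C2, 2.16 Å, are about the same. And on the other path? N9-C2 at the transition state of the substituted carbon at substituted nitrogen path, 2.31 Å, is longer than N7-C3, 2.04 Å, and N7-C3 is further along than N9-C2 at the transition state of the substituted carbon at substituted nitrogen path. How far has the system travelled overall when it reaches these saddle points? The transition state is early in both paths.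

Geometry alone gives no height, and a height means little without a stated zero. Unless something else is named, barriers are counted from the separated molecules and given in electronic energy, in the gas phase, at ωB97M-V/def2-TZVP//B3LYP-D3(BJ)/def2-SVP. Set side by side, going from the substituted carbon at terminal nitrogen path to the substituted carbon at substituted nitrogen path lowers the barrier in electronic energy above the separated molecules at ωB97M-V/def2-TZVP//B3LYP-D3(BJ)/def2-SVP in the gas phase by 5.2 kcal/mol, from 23.3 kcal/mol to 18.1 kcal/mol. And the verdict on the two paths? The substituted carbon at substituted nitrogen path is favoured over the substituted carbon at terminal nitrogen path, of the paths computed.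

Does that gap hang on the method behind the energy? The geometry's own method gives a second reading: the barrier in electronic energy above the separated molecules at B3LYP-D3(BJ)/def2-SVP in the gas phase on the substituted carbon at substituted nitrogen path, 10.8 kcal/mol, is lower than that on the substituted carbon at terminal nitrogen path, 16.3 kcal/mol. And what of the two products, once relaxed? For these, the reaction energy in electronic energy between the separate, relaxed molecules of the two sides at ωB97M-V/def2-TZVP//B3LYP-D3(BJ)/def2-SVP in the gas phase on the substituted carbon at terminal nitrogen path, -30.2 kcal/mol, is higher than that on the substituted carbon at substituted nitrogen path, -32.7 kcal/mol.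

One question remains, on the nitrogen ends of the chain. At the ring-bearing end, the charge on N9 at the transition state of the substituted carbon at terminal nitrogen path, -0.16 e, is more positive than that at the transition state of the substituted carbon at substituted nitrogen path, -0.23 e. At the terminus, the charge on N7 at the transition state of the substituted carbon at terminal nitrogen path, -0.18 e, is more negative than that at the transition state of the substituted carbon at substituted nitrogen path, -0.14 e. Does the charge on N9 at the transition state go along with the barrier here?

In this pair the lower barrier in electronic energy above the separated molecules at ωB97M-V/def2-TZVP//B3LYP-D3(BJ)/def2-SVP in the gas phase goes with the more negative charge on N9 at the transition state.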